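I start with what the forecaster could see: the two drawn molecules, the bonds that change, the method and the question. It could see no energy, no length and no bond order. I take the same view before I let any number in.

The reaction as drawn is `Cl[C:7]1=[CH:5]C[CH:3]=[CH:4]1.O=C/[CH:1]=[CH:2]/Cl>>O=C[C@@H:1]1[C@H:3]2C[C@H:5]([C:7](Cl)=[CH:4]2)[C@H:2]1Cl`. To fix the names, partner A is `Cl[C:7]1=[CH:5]C[CH:3]=[CH:4]1`, which bears C3, C4, C5 and C7, and partner B is `O=C/[CH:1]=[CH:2]/Cl`, which bears C1 and C2. Partner A is a five-membered ring with a chlorine on C7. Partner B carries an aldehyde group on C1 and a chlorine on C2. Two bonds form, C5-C2 and C3-C1. C5-C7 drops to a single bond, C4-C3 drops to a single bond, C2-C1 drops to a single bond, and C7-C4 rises to a double bond. The reacting atoms make a ring of six at the saddle point, and the approach is endo with the enal s-cis.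

Now the forecaster's reasoning. The forecaster reasoned that the ring of partner A already locks its two double bonds in the reactive arrangement, so that no conformational price would be due on that side. The forecaster thought that the aldehyde group draws electron density out of the double bond of partner B and leaves C2 as the poorer end. It expected C5-C2 to be the shorter of the two new contacts for that reason. It expected C3-C1 to be the longer one, since conjugation with the carbonyl group should persist longest at C1. The forecaster judged that the chlorine on C7 would weaken partner A as a donor. It thought that the chlorine on C2 would get in the way at that bond and would deactivate partner B mildly. The barrier should therefore lie somewhat above that of an unsubstituted pair of this kind. The forecaster also reasoned that both new contacts would still be much longer than finished bonds, so that the transition state should be early for a reaction expected to release energy.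

I commit to the geometry before anything else. At C2, the optimised saddle point has a C5-C2 distance of 2.02 Å at the transition state. The forecast of 2.18 Å for C5-C2 was 0.16 Å too long. Then I move to the aldehyde-bearing carbon, where I find a C3-C1 distance of 2.60 Å. For this contact, the forecast of 2.38 Å for C3-C1 was 0.22 Å too short. For scale, the finished bonds show a C5-C2 distance of 1.56 Å at the product end of the path and a C3-C1 distance of 1.58 Å.

Next question: how far has the bonding come? One convention to settle: the charges are IAO charges and the bond orders are of Wiberg's kind, in the IAO basis, at B3LYP-D3(BJ)/def2-SVP. With that fixed, C5-C2 has covered 49% of the way to its product bond order at the transition state, and C3-C1 has covered 22% of the way to its product bond order. Over both, the two forming bonds have made 36% of their change in bond order on average. As to where the saddle point lies on the path: the blind forecast that the transition state would be early holds: the transition state is early.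

Which way does charge move between the partners? In the calculation, partner A has given up 0.21 e of charge at the transition state. I leave it at that and go on.

Now I need energies, and I set the convention once: what follows is electronic energy at ωB97M-V/def2-TZVP on geometries from B3LYP-D3(BJ)/def2-SVP in the gas phase wherever nothing else is named, with each barrier counted from the separated molecules. I look at the far end of the reaction. The calculation gives a reaction energy in electronic energy between the separate, relaxed molecules of the two sides at ωB97M-V/def2-TZVP//B3LYP-D3(BJ)/def2-SVP in the gas phase that comes to -30.5 kcal/mol. Then I split the climb at the level of the geometry: the 14.5 kcal/mol of electronic energy to distort partner A, the 13.3 kcal/mol of electronic energy to distort partner B and the electronic interaction energy of -21.3 kcal/mol between them add up to the barrier of 6.5 kcal/mol in electronic energy above the separated molecules at B3LYP-D3(BJ)/def2-SVP in the gas phase. That leaves the height that was asked for. The computed climb comes out as a barrier of 13.2 kcal/mol in electronic energy above the separated molecules at ωB97M-V/def2-TZVP//B3LYP-D3(BJ)/def2-SVP in the gas phase. Against this number, the blind forecast of 18.0 kcal/mol for the barrier in electronic energy above the separated molecules at ωB97M-V/def2-TZVP//B3LYP-D3(BJ)/def2-SVP in the gas phase was 4.8 kcal/mol too high.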